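Start with what is attached to the atoms that react, as drawn: `[CH3:7][OH:4].C/[N:9]=[CH:6]/c1cccc(OC(F)(F)F)c1>>[CH2:7]=[O:4].C[NH:9][CH2:6]c1cccc(OC(F)(F)F)c1`.

As drawn, from left to right, this step is an uncatalysed transfer of two hydrogens from an alcohol to an imine.

Left of the arrow stand methanol and an imine. In methanol, C7 is singly bonded to O4 and carries three hydrogens, H7 among them, and O4 carries H4. In the imine, C6 is double-bonded to N9 and carries one hydrogen and a benzene ring. N9 carries a methyl group and no hydrogen. That benzene ring bears a trifluoromethoxy group meta to the ring carbon bonded to C6. This group is an oxygen joined to the ring and to a carbon with three fluorines.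

Right of the arrow stand formaldehyde and an amine. Formaldehyde is C7 and O4, with two hydrogens left on C7 and none on O4. In the amine, C6 is a methylene carbon with two hydrogens, the former H7 now one of them, bonded to N9 and to the benzene ring. N9 carries the methyl group, C6 and the former H4.

H7 passes from C7 to C6: H7-C7 breaks and H7-C6 forms. H4 passes from O4 to N9: O4-H4 breaks and H4-N9 forms. C7-O4 rises to a double bond, and C6-N9 drops to a single bond. All four molecules are drawn neutral.

The geometries come from B3LYP-D3(BJ)/def2-SVP and stay the same at both levels; a reaction energy is the difference between the separate, relaxed molecules of the two sides; all energies are electronic energies in the gas phase. At M06-2X/def2-TZVP this step's reaction energy is 4.6 kcal/mol; at ωB97M-V/def2-TZVP it is 3.0 kcal/mol; that is a shift of -1.6 kcal/mol. Among the 168 steps counted for this class, shifts run from -1.6 kcal/mol to -0.9 kcal/mol in eight cases of ten, with a median of -1.2 kcal/mol; among those counted, this step lies at the lower end of that span. For a further step in this class, take 1.2 kcal/mol off its reaction energy at M06-2X/def2-TZVP to estimate the one at ωB97M-V/def2-TZVP, with a margin of 0.4 kcal/mol, that span's farthest reach from its median; such a margin covers the move from one level to the other and says nothing of the error left at the second. For this step the rule yields 4.6 kcal/mol less 1.2 kcal/mol, that is 3.4 kcal/mol; at ωB97M-V/def2-TZVP the calculation gives 3.0 kcal/mol, 0.4 kcal/mol away, inside the margin.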